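`[CH2:2]=[N+:6]=[N-:9].Clc1ccccc1C[C:8]#[CH:1]`

The ring in which the bonds change at the saddle point holds five atoms, C2, N6, N9, C1 and C8, and the reaction as drawn shows where each of them comes from: `[CH2:2]=[N+:6]=[N-:9].Clc1ccccc1C[C:8]#[CH:1]>>Clc1ccccc1C[C:8]1=[CH:1][N:9]=[N:6][CH2:2]1`.

Which atoms does each molecule bring? The diazo compound `[CH2:2]=[N+:6]=[N-:9]` brings C2, N6 and N9 as a chain. The alkyne `Clc1ccccc1C[C:8]#[CH:1]` brings C8 and C1, its two triply bonded carbons. The methylene link to the chlorinated benzene ring stands on C8, and C1 carries a hydrogen.

The step drawn here, read from left to right, is a 1,3-dipolar cycloaddition of a diazo compound to an alkyne.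

Which bonds does the drawing change? C2-C8 and N9-C1 are the two new bonds, and they close the ring. C2-N6 drops to a single bond. C8-C1 is triple on the left of the arrow and double on the right.

Where were the structures found? The saddle point and the minima on both sides were optimised at B3LYP-D3(BJ)/def2-SVP, and each other level named below is a single point on those geometries. Here the level is B3LYP-D3(BJ)/def2-SVP in the gas phase, energies are told in electronic energy and a barrier is measured from the separated molecules, save where something else is named.

How high is the saddle point at the level of the geometries? The optimisation leads to a barrier of 13.4 kcal/mol above the separated molecules, in electronic energy at B3LYP-D3(BJ)/def2-SVP in the gas phase. What lies between the two sides of the arrow? The calculation arrives at a reaction energy that comes to -55.4 kcal/mol between the separate, relaxed molecules of the two sides, in electronic energy at B3LYP-D3(BJ)/def2-SVP in the gas phase.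

What becomes of these numbers at another level? Take B3LYP/6-31G(d) next. Its single points yield a barrier of 19.2 kcal/mol above the separated molecules, in electronic energy at B3LYP/6-31G(d)//B3LYP-D3(BJ)/def2-SVP in the gas phase. For the two sides of the arrow they yield a reaction energy that comes to -53.4 kcal/mol between the separate, relaxed molecules of the two sides, in electronic energy at B3LYP/6-31G(d)//B3LYP-D3(BJ)/def2-SVP in the gas phase. What is the shift in the barrier? Set against B3LYP-D3(BJ)/def2-SVP, B3LYP/6-31G(d)//B3LYP-D3(BJ)/def2-SVP raises the barrier, counted from the separated molecules, by 5.8 kcal/mol; both barriers are in electronic energy in the gas phase.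

One level remains, M06-2X/6-311+G(d,p), and the same two questions stand. The saddle point comes out with a barrier of 16.8 kcal/mol above the separated molecules, in electronic energy at M06-2X/6-311+G(d,p)//B3LYP-D3(BJ)/def2-SVP in the gas phase. The two sides of the arrow come out with a reaction energy that comes to -54.5 kcal/mol between the separate, relaxed molecules of the two sides, in electronic energy at M06-2X/6-311+G(d,p)//B3LYP-D3(BJ)/def2-SVP in the gas phase. And the shift in the barrier at this last level? Set against B3LYP-D3(BJ)/def2-SVP, M06-2X/6-311+G(d,p)//B3LYP-D3(BJ)/def2-SVP raises the barrier, counted from the separated molecules, by 3.4 kcal/mol; both barriers are in electronic energy in the gas phase.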